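The reaction as drawn is `COC(=O)[N:6]=[N+:9]=[N-:2].FC[C:8]#[CH:4]>>COC(=O)[n:6]1[n:9][n:2][c:8](CF)[cH:4]1`. On the azide, N6 carries a methoxycarbonyl group, bonded through its carbonyl carbon, and N9 stands between N6 and N2, the open end of the chain. On the alkyne, C8 carries a fluoromethyl group and C4 carries a hydrogen atom.

Which atoms of the two molecules meet? In the product N6 is bonded to C4 and N2 to C8: N6-C4 forms and N2-C8 forms. The methoxycarbonyl group stays on N6 and the fluoromethyl group stays on C8. The drawn product holds a five-membered ring of three nitrogen atoms and two carbon atoms.

As drawn, from left to right, this step is a 1,3-dipolar cycloaddition of an azide to an alkyne.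

How high is the barrier, and how far does the number differ from level to level? The saddle point and the minima on both sides were optimised at B3LYP-D3(BJ)/def2-SVP, and each other level here is a single point on those geometries. The level is B3LYP-D3(BJ)/def2-SVP in the gas phase, the energies are given in electronic energy and a barrier is counted from the separated molecules, unless something else is named. The step has to pass a 12.2 kcal/mol barrier in electronic energy above the separated molecules at B3LYP-D3(BJ)/def2-SVP in the gas phase.

What do the single points give for this saddle point? The first of them brings a 16.5 kcal/mol barrier in electronic energy above the separated molecules at ωB97X-D/def2-SVP//B3LYP-D3(BJ)/def2-SVP in the gas phase. The second brings an 18.4 kcal/mol barrier in electronic energy above the separated molecules at ωB97X-D/6-311+G(d,p)//B3LYP-D3(BJ)/def2-SVP in the gas phase.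

Now the reaction energies, with the levels in the same order. The step carries a reaction energy of -70.1 kcal/mol in electronic energy between the separate, relaxed molecules of the two sides at B3LYP-D3(BJ)/def2-SVP in the gas phase. The first single point brings a reaction energy of -76.2 kcal/mol in electronic energy between the separate, relaxed molecules of the two sides at ωB97X-D/def2-SVP//B3LYP-D3(BJ)/def2-SVP in the gas phase. The second brings a reaction energy of -69.7 kcal/mol in electronic energy between the separate, relaxed molecules of the two sides at ωB97X-D/6-311+G(d,p)//B3LYP-D3(BJ)/def2-SVP in the gas phase.

How far does each single-point barrier lie from the barrier at the geometry's own level? Taking the single points in the same order, with B3LYP-D3(BJ)/def2-SVP as the reference, ωB97X-D/def2-SVP//B3LYP-D3(BJ)/def2-SVP gives a barrier, counted from the separated molecules, that is 4.3 kcal/mol higher, in electronic energy in the gas phase. For the second single point, with B3LYP-D3(BJ)/def2-SVP as the reference, ωB97X-D/6-311+G(d,p)//B3LYP-D3(BJ)/def2-SVP gives a barrier, counted from the separated molecules, that is 6.2 kcal/mol higher, in electronic energy in the gas phase.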